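`Cl[C:4]1=[CH:7][CH:8]=[CH:9]C1.FC[CH:1]=[O:5]`

Let us start with the ring of six atoms in which the bonds change, C4, C7, C8, C9, C1 and O5, and write the step on the board: `Cl[C:4]1=[CH:7][CH:8]=[CH:9]C1.FC[CH:1]=[O:5]>>FC[C@H:1]1[C@@H:9]2C[C@@:4](Cl)([CH:7]=[CH:8]2)[O:5]1`. On the left, C4 carries the chlorine, C4 and C9 are the two ends of the diene, and a ring methylene joins them. In the partner, C1 carries the fluoromethyl group and has a double bond to O5. The step drawn here, read from left to right, is a hetero-Diels-Alder reaction of a diene with a heterodienophile. C9-C1 is a new bond, and C4-O5 is a new bond. C1-O5 drops to a single bond. C9-C8 drops to a single bond, and so does C7-C4, while C8-C7 rises to a double bond. The transition state on this path is endo.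

Now to our question for today. How high is the climb to that saddle point? When we say "the barrier", which number do we mean, and how far apart do the candidates stand? Let us fix the terms: what follows is electronic energy at ωB97M-V/def2-TZVP on geometries from B3LYP-D3(BJ)/def2-SVP in the gas phase, with each barrier counted from the separated molecules, wherever nothing else is named. For this saddle point, the calculation gives a barrier of 16.2 kcal/mol at ωB97M-V/def2-TZVP//B3LYP-D3(BJ)/def2-SVP in the gas phase, in electronic energy, above the separated molecules.

That is the bare electronic number, and we now walk away from it, one kind of energy at a time. Next on the board comes a barrier of 18.8 kcal/mol at ωB97M-V/def2-TZVP//B3LYP-D3(BJ)/def2-SVP in the gas phase, in electronic energy with zero-point energy, above the separated molecules. The enthalpy line shows a barrier of 17.7 kcal/mol at ωB97M-V/def2-TZVP//B3LYP-D3(BJ)/def2-SVP in the gas phase, in enthalpy, above the separated molecules. The free energy of activation is the difference in free energy between the transition state and the reactants in their standard state, the quantity that enters a rate constant in transition state theory. The harmonic line carries a barrier of 32.3 kcal/mol at ωB97M-V/def2-TZVP//B3LYP-D3(BJ)/def2-SVP in the gas phase, in free energy (harmonic, 1 atm), above the separated molecules. The line with the low modes treated separately carries a barrier of 32.4 kcal/mol at ωB97M-V/def2-TZVP//B3LYP-D3(BJ)/def2-SVP in the gas phase, in free energy (low modes after Grimme, 1 atm), above the separated molecules. The standard state gives two further entries: a barrier of 30.4 kcal/mol at ωB97M-V/def2-TZVP//B3LYP-D3(BJ)/def2-SVP in the gas phase, in free energy (harmonic, 1 M), above the separated molecules, and a barrier of 30.6 kcal/mol at ωB97M-V/def2-TZVP//B3LYP-D3(BJ)/def2-SVP in the gas phase, in free energy (low modes after Grimme, 1 M), above the separated molecules.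

The same walk can be written as shifts. For the zero-point rung, at B3LYP-D3(BJ)/def2-SVP in the gas phase, electronic energy with zero-point energy in place of electronic energy raises the barrier, counted from the separated molecules, by 2.6 kcal/mol. For enthalpy, at B3LYP-D3(BJ)/def2-SVP in the gas phase, enthalpy in place of electronic energy raises the barrier, counted from the separated molecules, by 1.5 kcal/mol. For the last rung, at B3LYP-D3(BJ)/def2-SVP in the gas phase, free energy (low modes after Grimme, 1 M) in place of electronic energy raises the barrier, counted from the separated molecules, by 14.4 kcal/mol.

Now we hold the geometries fixed and change the method alone. The barrier in electronic energy above the separated molecules in the gas phase, always with the saddle point and the minima on both sides as optimised at B3LYP-D3(BJ)/def2-SVP, comes to 12.1 kcal/mol at B3LYP-D3(BJ)/def2-SVP, 16.4 kcal/mol at B3LYP-D3(BJ)/def2-TZVP, 16.9 kcal/mol at M06-2X/def2-TZVP, 9.2 kcal/mol at PBE0-D3(BJ)/def2-SVP and 16.2 kcal/mol at ωB97M-V/def2-TZVP. Taken one at a time, going from B3LYP-D3(BJ)/def2-SVP to B3LYP-D3(BJ)/def2-TZVP//B3LYP-D3(BJ)/def2-SVP, in electronic energy in the gas phase, raises the barrier, counted from the separated molecules, by 4.3 kcal/mol. Next to it, going from B3LYP-D3(BJ)/def2-SVP to M06-2X/def2-TZVP//B3LYP-D3(BJ)/def2-SVP, in electronic energy in the gas phase, raises the barrier, counted from the separated molecules, by 4.8 kcal/mol. Then, going from B3LYP-D3(BJ)/def2-SVP to PBE0-D3(BJ)/def2-SVP//B3LYP-D3(BJ)/def2-SVP, in electronic energy in the gas phase, lowers the barrier, counted from the separated molecules, by 2.9 kcal/mol.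

Where does the step lead? The path ends with a -9.7 kcal/mol reaction energy at ωB97M-V/def2-TZVP//B3LYP-D3(BJ)/def2-SVP in the gas phase, in electronic energy, between the minima at the two ends of the path. The path also has a -4.2 kcal/mol reaction energy at B3LYP-D3(BJ)/def2-SVP in the gas phase, in electronic energy, between the minima at the two ends of the path.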